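Let us put the step on the board: `C[C:6]([C-:4](C#N)[N+:7](c1cccc([N+](=O)[O-])c1)=[CH2:2])=[O:3]>>C[C:6]1=[C:4](C#N)[N:7](c2cccc([N+](=O)[O-])c2)[CH2:2][O:3]1`.

The bond to make is C2-O3, between the methylene end C2 and the carbonyl oxygen O3. As drawn, no bond has to break outright. C4-C6 rises to a double bond. N7-C2 drops to a single bond, and C6-O3 drops to a single bond. On the left, C4 carries a formal minus charge, the cyano group and the acetyl carbon C6, while N7 carries a formal plus charge and the nitrophenyl ring. On the right, both of those formal charges are gone. The product holds a five-membered ring.

As drawn, from left to right, this step is a ring closure of an acyl azomethine ylide to a 4-oxazoline.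

So what are our questions? How high is the saddle point on the way to C2-O3? And when one of us says "the barrier", which number do we write down?

Here the level is ωB97M-V/def2-TZVP//B3LYP-D3(BJ)/def2-SVP in the gas phase, energies are told in electronic energy and a barrier is measured from the reactant at its lowest located minimum, save where something else is named. Our starting value for this saddle point is a 4.1 kcal/mol barrier at ωB97M-V/def2-TZVP//B3LYP-D3(BJ)/def2-SVP in the gas phase, in electronic energy, above the reactant at its lowest located minimum.

Now we walk along the kinds of energy, one at a time. What happens once zero-point energy comes in? The step then shows a 4.4 kcal/mol barrier at ωB97M-V/def2-TZVP//B3LYP-D3(BJ)/def2-SVP in the gas phase, in electronic energy with zero-point energy, above the reactant at its lowest located minimum. Going from electronic energy to electronic energy with zero-point energy at B3LYP-D3(BJ)/def2-SVP in the gas phase moves the barrier, counted from the reactant at its lowest located minimum, by 0.3 kcal/mol: the two values count as about the same.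

And the enthalpy? Here we write down a 3.9 kcal/mol barrier at ωB97M-V/def2-TZVP//B3LYP-D3(BJ)/def2-SVP in the gas phase, in enthalpy, above the reactant at its lowest located minimum. Going from electronic energy to enthalpy at B3LYP-D3(BJ)/def2-SVP in the gas phase moves the barrier, counted from the reactant at its lowest located minimum, by 0.2 kcal/mol: the two values count as about the same.

The free energy of activation is the difference in free energy between the transition state and the reactant, the quantity that enters the rate constant of a step.

For this step we find a 5.4 kcal/mol barrier at ωB97M-V/def2-TZVP//B3LYP-D3(BJ)/def2-SVP in the gas phase, in free energy (harmonic, 1 atm), above the reactant at its lowest located minimum. Going from electronic energy to free energy (harmonic, 1 atm) at B3LYP-D3(BJ)/def2-SVP in the gas phase raises the barrier, counted from the reactant at its lowest located minimum, by 1.3 kcal/mol.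

What do the low modes do? With their treatment in place, the board carries a 5.0 kcal/mol barrier at ωB97M-V/def2-TZVP//B3LYP-D3(BJ)/def2-SVP in the gas phase, in free energy (low modes after Grimme, 1 atm), above the reactant at its lowest located minimum. Going from electronic energy to free energy (low modes after Grimme, 1 atm) at B3LYP-D3(BJ)/def2-SVP in the gas phase moves the barrier, counted from the reactant at its lowest located minimum, by 0.9 kcal/mol: the two values count as about the same.

That leaves the standard state, for each of those two treatments. The harmonic entry becomes a 5.4 kcal/mol barrier at ωB97M-V/def2-TZVP//B3LYP-D3(BJ)/def2-SVP in the gas phase, in free energy (harmonic, 1 M), above the reactant at its lowest located minimum. The entry for the low modes becomes a 5.0 kcal/mol barrier at ωB97M-V/def2-TZVP//B3LYP-D3(BJ)/def2-SVP in the gas phase, in free energy (low modes after Grimme, 1 M), above the reactant at its lowest located minimum.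

Where does the step lead, once C2-O3 stands and the ring is closed?

We find a reaction energy of -11.3 kcal/mol at B3LYP-D3(BJ)/def2-SVP in the gas phase, in electronic energy, between the minima at the two ends of the path.

We also find a reaction energy of -13.8 kcal/mol at ωB97M-V/def2-TZVP//B3LYP-D3(BJ)/def2-SVP in the gas phase, in electronic energy, between the minima at the two ends of the path.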